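`CC[C:3]#[N+:8][CH2-:6].CN(C)C(=O)[C:1]#[CH:7]`

The bonds we have to make are C3-C1 and C6-C7, and the whole step on the board is `CC[C:3]#[N+:8][CH2-:6].CN(C)C(=O)[C:1]#[CH:7]>>CC[C:3]1=[N:8][CH2:6][CH:7]=[C:1]1C(=O)N(C)C`. No bond is drawn as breaking outright. C1-C7 and C3-N8 each go from a triple bond on the left to a double bond in the ring on the right. C6-N8 is drawn as a single bond on both sides.

Let us read the partners atom by atom. In `[CH2-:6][N+:8]#[C:3]CC` the methylene carbon C6 carries the formal negative charge, its neighbour N8 carries the formal positive charge, and C3, on the other side of N8, carries the ethyl group. In `[CH:7]#[C:1]C(=O)N(C)C` the dimethylamide group sits on C1 through its carbonyl carbon, and C7 is the end of the alkyne, with one hydrogen on it. So C3 has to meet C1 and C6 has to meet C7, and with C3, N8 and C6 already in a chain and C1 joined to C7, a ring closes. The product `CCC1=NCC=C1C(=O)N(C)C` is a five-membered ring with no formal charge left. The ethyl group and the dimethylamide group stand on neighbouring ring atoms.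

As drawn, from left to right, this step is a 1,3-dipolar cycloaddition of a nitrile ylide to an alkyne.

Before any numbers go on the board, we agree on one convention: unless something else is named, barriers are counted from the complex of the two partners and given in electronic energy, in the gas phase, at B3LYP-D3(BJ)/def2-SVP. For the bonds we agree on another: bond orders are Wiberg bond orders in the IAO basis and charges are IAO charges.

We put one finger on C3 and C1 and the other on C6 and C7. 1% into the stretch of the path in which the bonds change, the electronic energy at B3LYP-D3(BJ)/def2-SVP in the gas phase stands at 5.3 kcal/mol above the complex of the two partners; C3-C1 is 2.72 Å long (bond order 0.05), C6-C7 is 2.93 Å long (0.06).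

How high is the barrier? The calculation gives an 8.0 kcal/mol barrier at B3LYP-D3(BJ)/def2-SVP in the gas phase, in electronic energy, above the complex of the two partners. Beside it stands a 9.1 kcal/mol barrier at ωB97M-V/def2-TZVP//B3LYP-D3(BJ)/def2-SVP in the gas phase, in electronic energy, above the complex of the two partners.

Where does the transition state lie? The transition state lies at 29% of the stretch of the path in which the bonds change. At that place we come back to the same four atoms, C3, C1, C6 and C7. 29% into the stretch of the path in which the bonds change, the electronic energy at B3LYP-D3(BJ)/def2-SVP in the gas phase stands at 8.0 kcal/mol above the complex of the two partners; C3-C1 is 2.49 Å long (bond order 0.15), C6-C7 is 2.50 Å long (0.21).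

From the point at 29% of that stretch the energy has 93.9 kcal/mol yet to fall to the minimum at the product end of the path. The path carries a reaction energy of -85.9 kcal/mol at B3LYP-D3(BJ)/def2-SVP in the gas phase, in electronic energy, between the minima at the two ends of the path.

How far have the two forming bonds come at the transition state? At the transition state the two forming bonds stand, on average, at 17% of their change in bond order; under 40% counts as early and over 60% as late, so it is early; the per cent of the stretch measures something else, the place on the way. Along the path the bonds change in one stage.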